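`C/[CH:8]=[CH:4]\[CH:3]=[CH2:9].C/[CH:2]=[CH:7]/C=O>>C[C@@H:8]1[CH:4]=[CH:3][CH2:9][C@@H:2](C)[C@@H:7]1C=O`

`C/[CH:8]=[CH:4]\[CH:3]=[CH2:9].C/[CH:2]=[CH:7]/[N+](=O)[O-]>>C[C@H:8]1[CH:4]=[CH:3][CH2:9][C@H:2](C)[C@H:7]1[N+](=O)[O-]`

The pair shown is made of two reactions of a single class: from left to right as drawn, a Diels-Alder reaction each time.

One group separates the two reactions: the formyl member bears a formyl group on C7, and the nitro member bears a nitro group on that atom. The left-hand side of each reaction holds two separate molecules. One is a diene, with a methyl group on its end carbon C8 and a methylene end at C9; the other is a dienophile, with a methyl group on C2 and a double bond C2-C7. The right-hand side holds one molecule, a six-membered ring of C8, C4, C3, C9, C2 and C7. In both members, the right-hand side has two bonds that the left-hand side lacks: C9-C2 and C8-C7. No link between atoms is gone. C9-C3, C4-C8 and C2-C7 each drop to a single bond, and C3-C4 rises to a double bond. The changed group sits directly on C7 on both sides of each reaction, on an atom whose bonds change. On the left-hand side, that group stands next to C2. On the right-hand side, it stands next to C2 and C8, and C9 and C4 lie further off.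

A reaction energy is, for both members, the difference between the separate, relaxed molecules of the two sides, left-hand side subtracted from right-hand side; what is compared throughout is the electronic reaction energy in the gas phase; structures are not part of the comparison: reactants and products are those optimised at B3LYP-D3(BJ)/def2-SVP for both levels; which member has the lower, that is the more negative, reaction energy is said only for differences above 1.0 kcal/mol.

For the reaction energy at M06-2X/def2-TZVP the calculation returns -38.4 kcal/mol for the formyl member and -45.7 kcal/mol for the nitro member, so that the nitro member lies 7.3 kcal/mol lower.

At ωB97M-V/def2-TZVP the formyl member shows a reaction energy of -40.5 kcal/mol, the nitro member one of -47.7 kcal/mol: the nitro member is lower in reaction energy by 7.2 kcal/mol.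

The difference, the nitro member's reaction energy less the formyl member's, is what a formal exchange would cost or give: the nitro member's reaction forwards together with the formyl member's backwards.

Putting ωB97M-V/def2-TZVP in place of M06-2X/def2-TZVP shifts the formyl member's reaction energy by -2.1 kcal/mol and the nitro member's by -2.0 kcal/mol; the difference reads -7.3 kcal/mol at M06-2X/def2-TZVP and -7.2 kcal/mol at ωB97M-V/def2-TZVP and so changes by 0.1 kcal/mol.

For 3,579 pairs from 3,823 reactions of the class, the median shift of a reaction energy is 2.6 kcal/mol in size, the median change of a difference 0.2 kcal/mol; eight in ten differences change by 0.4 kcal/mol or less; ranking is possible at M06-2X/def2-TZVP for 2,149 pairs: at ωB97M-V/def2-TZVP the ranking comes out the same in 2,058, opposite in none, too close to call in 91; that count includes this pair.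

On a further pair from this class, take the difference at ωB97M-V/def2-TZVP to be its value at M06-2X/def2-TZVP: within 0.4 kcal/mol of that value eight times out of ten; the ranking is kept in 2,058 of 2,149 ranked pairs; for a single reaction energy the median shift is 2.6 kcal/mol, two times the difference's 0.2 kcal/mol or more; the 0.4 kcal/mol reflects how the differences scatter, not how accurate either level is.

This pair's own difference changes by 0.1 kcal/mol between the two settings, within the rule's 0.4 kcal/mol; the ranking is the same both times: the nitro member lies lower at M06-2X/def2-TZVP and at ωB97M-V/def2-TZVP.

How often such an estimate holds was counted on some computed cases of the class; for further cases it may hold less often.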